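`C[Se:2]CC#N.Clc1ccc([C:1](=[O:7])[O:3][OH:5])cc1`

On the left of the arrow, Se2 carries two carbon groups: a methyl group and a methylene that bears the cyano group. Its partner has the peroxy unit on the carbonyl carbon C1, with H5 on the end oxygen O5. C1 also carries a benzene ring, and a chlorine sits para to C1 on that ring. Written out in full, the step is `C[Se:2]CC#N.Clc1ccc([C:1](=[O:7])[O:3][OH:5])cc1>>C[Se@:2](CC#N)=[O:5].Clc1ccc([C:1]([OH:7])=[O:3])cc1`. The step drawn here, read from left to right, is an oxidation of a selenide to the selenoxide by a peracid.

Reading across the arrow, I count the changes one by one. Se2-O5 forms, O5-O3 breaks, O5-H5 breaks, and H5-O7 forms. So O5 passes from the peracid to selenium, and H5 passes from O5 to O7. On the acid side, C1-O7 drops to a single bond and O3-C1 rises to a double bond.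

Anyone who quotes a barrier for this step has to say which level stands behind it, so I take this one saddle point level by level. The level here is B3LYP-D3(BJ)/def2-SVP in the gas phase and the kind of energy electronic energy, save where another is named; a barrier is measured from the separated molecules. The saddle point and the minima on both sides were optimised there, and two further calculations are single points on those geometries. How high is the barrier on the geometry's own level? What do the two single points give? How far does each stand from the first number?

The calculation starts from a barrier in electronic energy above the separated molecules at B3LYP-D3(BJ)/def2-SVP in the gas phase that comes to 3.2 kcal/mol. Then comes a barrier in electronic energy above the separated molecules at B3LYP/def2-SVP//B3LYP-D3(BJ)/def2-SVP in the gas phase that comes to 6.7 kcal/mol. The remaining single point brings a barrier in electronic energy above the separated molecules at ωB97X-D/def2-TZVP//B3LYP-D3(BJ)/def2-SVP in the gas phase that comes to 13.9 kcal/mol.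

Now the whole change, from selenide and peracid to selenoxide and acid. Here the calculation has a reaction energy in electronic energy between the separate, relaxed molecules of the two sides at B3LYP-D3(BJ)/def2-SVP in the gas phase that comes to -24.8 kcal/mol. Beside it stands a reaction energy in electronic energy between the separate, relaxed molecules of the two sides at B3LYP/def2-SVP//B3LYP-D3(BJ)/def2-SVP in the gas phase that comes to -24.1 kcal/mol. The third value is a reaction energy in electronic energy between the separate, relaxed molecules of the two sides at ωB97X-D/def2-TZVP//B3LYP-D3(BJ)/def2-SVP in the gas phase that comes to -32.2 kcal/mol.

Back to the barrier, the figure a synthetic chemist reaches for when planning an oxidation. How far apart do the levels stand on this one saddle point? With B3LYP-D3(BJ)/def2-SVP as the reference, B3LYP/def2-SVP//B3LYP-D3(BJ)/def2-SVP gives a barrier, counted from the separated molecules, that is 3.5 kcal/mol higher, in electronic energy in the gas phase. For the remaining single point, with B3LYP-D3(BJ)/def2-SVP as the reference, ωB97X-D/def2-TZVP//B3LYP-D3(BJ)/def2-SVP gives a barrier, counted from the separated molecules, that is 10.7 kcal/mol higher, in electronic energy in the gas phase.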